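`Cl[C:2]1=[CH:3]C[CH:6]=[CH:7]1.Clc1ccccc1[CH:8]=[O:1]`

The bonds to make are C6-C8 and C3-O1, and the reaction is `Cl[C:2]1=[CH:3]C[CH:6]=[CH:7]1.Clc1ccccc1[CH:8]=[O:1]>>Clc1ccccc1[C@H:8]1[C@@H:6]2C[C@@H:3]([C:2](Cl)=[CH:7]2)[O:1]1`. I find no bond to break. Now I read the left side. The five-membered ring runs C2, C3, a methylene carbon, C6, C7. C2 carries a chlorine. C2=C3 and C6=C7 are the two double bonds, joined through C2-C7. C3 and C6 are therefore the ends of the diene. On the other partner, C8 and O1 form the aldehyde group, and C8 is attached to an aryl ring with a chlorine on the neighbouring ring carbon.

Next I follow the electrons' bookkeeping on the right side. C2-C3 drops to a single bond. C6-C7 drops to a single bond. C8-O1 drops to a single bond. C7-C2 rises to a double bond. The methylene carbon now bridges C3 and C6.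

As drawn, from left to right, this step is a hetero-Diels-Alder reaction of a diene with a heterodienophile.

At the saddle point the reacting atoms form a ring of six atoms, and the transition state is endo. The saddle point and the minima on both sides were optimised at B3LYP-D3(BJ)/def2-SVP. Every other level here is a single point on those geometries.

So I have three questions. How high is the barrier at that level? What does each other level give? How far does each shift it?

I need an energy now. What follows is electronic energy at B3LYP-D3(BJ)/def2-SVP in the gas phase, with each barrier counted from the separated molecules, wherever nothing else is named. The calculation finds a barrier that comes to 14.8 kcal/mol in electronic energy above the separated molecules at B3LYP-D3(BJ)/def2-SVP in the gas phase. For the whole step, it has a -10.1 kcal/mol reaction energy in electronic energy between the separate, relaxed molecules of the two sides at B3LYP-D3(BJ)/def2-SVP in the gas phase.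

I turn to M06-2X/6-31G(d). Here the step has a barrier that comes to 15.7 kcal/mol in electronic energy above the separated molecules at M06-2X/6-31G(d)//B3LYP-D3(BJ)/def2-SVP in the gas phase. Its two sides are separated by a -16.6 kcal/mol reaction energy in electronic energy between the separate, relaxed molecules of the two sides at M06-2X/6-31G(d)//B3LYP-D3(BJ)/def2-SVP in the gas phase. I check the shift. In electronic energy in the gas phase, the change from B3LYP-D3(BJ)/def2-SVP to M06-2X/6-31G(d)//B3LYP-D3(BJ)/def2-SVP moves the barrier, counted from the separated molecules, by 0.9 kcal/mol: the two values count as about the same.

Now for ωB97X-D/6-311+G(d,p). This single point yields a barrier that comes to 19.7 kcal/mol in electronic energy above the separated molecules at ωB97X-D/6-311+G(d,p)//B3LYP-D3(BJ)/def2-SVP in the gas phase. Across the step, it yields a -10.8 kcal/mol reaction energy in electronic energy between the separate, relaxed molecules of the two sides at ωB97X-D/6-311+G(d,p)//B3LYP-D3(BJ)/def2-SVP in the gas phase. One shift remains. In electronic energy in the gas phase, the change from B3LYP-D3(BJ)/def2-SVP to ωB97X-D/6-311+G(d,p)//B3LYP-D3(BJ)/def2-SVP raises the barrier, counted from the separated molecules, by 4.9 kcal/mol.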